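`O=[C:9]1[CH:6]=[CH:1][C@@H:2]1C(F)(F)F>>O=[C:9]=[CH:6]/[CH:1]=[CH:2]/C(F)(F)F`

`O=[C:9]1[CH:6]=[CH:1][C@@H:2]1Oc1ccccc1>>O=[C:9]=[CH:6]/[CH:1]=[CH:2]/Oc1ccccc1`

As drawn, from left to right, either reaction is an electrocyclic ring opening of a cyclobutenone to a vinylketene.

Same in both: an all-carbon, four-membered ring that carries a ketone carbonyl and one ring double bond. The labels carry over between the members. C9 is the carbonyl carbon, C6 and C1 are the two alkene carbons, and C2 is the saturated ring carbon, bonded to C1 and C9 and carrying one hydrogen and the substituent. C2 is also the stereocentre of each reactant.

The bond changes as drawn are shared too. C9-C2 breaks and the ring opens, and no new bond forms between atoms that were apart. C9-C6 rises to a double bond. C1-C2 rises to a double bond. C6-C1 drops to a single bond.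

The one group changed is the substituent on C2. The trifluoromethyl member has a trifluoromethyl group there, attached through its carbon, and the phenoxy member has a phenoxy group, attached through its oxygen. Either way the group sits directly on an atom of the breaking bond. Each product is an open chain: a ketene unit of oxygen, C9 and C6, joined to an alkene of C1 and C2, with the group still on C2.

Gaps of 1.0 kcal/mol or less are left uncalled; the barriers are told in electronic energy, all of them at B3LYP-D3(BJ)/def2-SVP; both media are asked on one set of geometries, optimised in the gas phase; a barrier means, for both members, the height above the reactant at its lowest located minimum.

The trifluoromethyl member comes to a barrier of 23.5 kcal/mol in the gas phase, the phenoxy member to one of 21.8 kcal/mol: the two lie 1.7 kcal/mol apart, and the phenoxy member has the lower barrier.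

In a conductor-like polarizable continuum model of toluene the barrier is 23.9 kcal/mol for the trifluoromethyl member and 22.4 kcal/mol for the phenoxy member; the phenoxy member's is the lower by 1.5 kcal/mol.

Going from the gas phase to the conductor-like model of toluene, the barrier of the trifluoromethyl member moves by +0.4 kcal/mol, that of the phenoxy member by +0.6 kcal/mol: the gap (the phenoxy member's barrier less the trifluoromethyl member's) goes from -1.7 kcal/mol to -1.5 kcal/mol and so moves by 0.2 kcal/mol.

With 350 pairs of 307 reactions of this class counted, 0.8 kcal/mol is the median size of a barrier's move and 0.2 kcal/mol that of a gap's; eight of ten gaps move by 0.4 kcal/mol or less; where the gap is called in the gas phase, in 237 pairs, the order holds in the conductor-like model of toluene in 224, turns in none and is too close to call in 13; this pair is one of those counted.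

For a further pair of this class, what the gap is in the gas phase serves as the estimate in the conductor-like model of toluene, and 0.4 kcal/mol is what eight of ten keep within; the barriers themselves move at least twice as far: 0.8 kcal/mol in the median against 0.2 kcal/mol; these numbers are on the change of medium alone, not on how true the continuum model is.

Worked on this pair: a move of 0.2 kcal/mol, within the 0.4 kcal/mol that eight of ten keep; the pair's order holds: the phenoxy member has the lower barrier in the gas phase and in the conductor-like model of toluene.

How often such an estimate holds was counted on some computed cases of the class; for further cases it may hold less often.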